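Start with what the drawing itself can vouch for: `Fc1cc(F)cc([N+:10](=[CH2:6])[CH-:8]/[CH:9]=[CH:2]\[CH3:4])c1>>Fc1cc(F)cc([N:10]([CH3:6])/[CH:8]=[CH:9]\[CH:2]=[CH2:4])c1`. On the left, N10 carries a formal positive charge and three groups: an aryl ring with two fluorine atoms, the methylene carbon C6 on a double bond, and C8, which bears a formal negative charge. C8 is joined to C9, C9 is double-bonded to C2, and C2 carries the methyl carbon C4, which holds H4.

What has to change? Reading one side against the other, H4-C6 forms and H4-C4 breaks. In the drawn product, C4-C2 rises to a double bond, C9-C8 rises to a double bond, C2-C9 drops to a single bond, and N10-C6 drops to a single bond. The formal charges on N10 and C8 are gone from the right-hand side.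

The step drawn here, read from left to right, is a [1,6] shift of hydrogen from a methyl group, cis to the dipole on the far carbon of the vinyl group, to the methylene end of a vinyl azomethine ylide, giving an N-methyl-1-aminodiene.

Two things remain open: how high is the barrier for this transfer, and how far does its number differ from level to level? The saddle point and the minima on both sides were optimised at B3LYP-D3(BJ)/def2-SVP, and every other level named below is a single point on those structures. For the energies, what follows is electronic energy at B3LYP-D3(BJ)/def2-SVP in the gas phase, with each barrier counted from the reactant at its lowest located minimum, wherever nothing else is named.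

How high, then, is the saddle point at the level of the geometry? The climb comes out as a 4.9 kcal/mol barrier at B3LYP-D3(BJ)/def2-SVP in the gas phase, in electronic energy, above the reactant at its lowest located minimum. And what separates the two ends? The calculation has a reaction energy of -27.5 kcal/mol at B3LYP-D3(BJ)/def2-SVP in the gas phase, in electronic energy, between the reactant and the product, each at its lowest located minimum.

Keep the functional and exchange the basis set: this yields a 5.1 kcal/mol barrier at B3LYP-D3(BJ)/6-31G(d)//B3LYP-D3(BJ)/def2-SVP in the gas phase, in electronic energy, above the reactant at its lowest located minimum. Beside it stands a reaction energy of -27.9 kcal/mol at B3LYP-D3(BJ)/6-31G(d)//B3LYP-D3(BJ)/def2-SVP in the gas phase, in electronic energy, between the reactant and the product, each at its lowest located minimum. From B3LYP-D3(BJ)/def2-SVP to B3LYP-D3(BJ)/6-31G(d)//B3LYP-D3(BJ)/def2-SVP the barrier, counted from the reactant at its lowest located minimum, moves by 0.2 kcal/mol: the two values count as about the same; both barriers are in electronic energy in the gas phase.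

Now exchange the functional and keep the basis set of the geometry's level. What is the barrier then? This choice brings a 3.3 kcal/mol barrier at PBE0-D3(BJ)/def2-SVP//B3LYP-D3(BJ)/def2-SVP in the gas phase, in electronic energy, above the reactant at its lowest located minimum. Its companion is a reaction energy of -27.9 kcal/mol at PBE0-D3(BJ)/def2-SVP//B3LYP-D3(BJ)/def2-SVP in the gas phase, in electronic energy, between the reactant and the product, each at its lowest located minimum. From B3LYP-D3(BJ)/def2-SVP to PBE0-D3(BJ)/def2-SVP//B3LYP-D3(BJ)/def2-SVP the barrier, counted from the reactant at its lowest located minimum, falls by 1.6 kcal/mol; both barriers are in electronic energy in the gas phase.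

A third functional remains, and it comes with two other basis sets. What does each of them give? Take ωB97X-D/6-311+G(d,p) to begin with: here the saddle point stands at a 6.0 kcal/mol barrier at ωB97X-D/6-311+G(d,p)//B3LYP-D3(BJ)/def2-SVP in the gas phase, in electronic energy, above the reactant at its lowest located minimum. Alongside comes a reaction energy of -31.0 kcal/mol at ωB97X-D/6-311+G(d,p)//B3LYP-D3(BJ)/def2-SVP in the gas phase, in electronic energy, between the reactant and the product, each at its lowest located minimum. From B3LYP-D3(BJ)/def2-SVP to ωB97X-D/6-311+G(d,p)//B3LYP-D3(BJ)/def2-SVP the barrier, counted from the reactant at its lowest located minimum, rises by 1.1 kcal/mol; both barriers are in electronic energy in the gas phase.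

What is left is ωB97X-D/def2-TZVP. The saddle point stands at a 6.6 kcal/mol barrier at ωB97X-D/def2-TZVP//B3LYP-D3(BJ)/def2-SVP in the gas phase, in electronic energy, above the reactant at its lowest located minimum. The two ends are separated by a reaction energy of -30.6 kcal/mol at ωB97X-D/def2-TZVP//B3LYP-D3(BJ)/def2-SVP in the gas phase, in electronic energy, between the reactant and the product, each at its lowest located minimum. From B3LYP-D3(BJ)/def2-SVP to ωB97X-D/def2-TZVP//B3LYP-D3(BJ)/def2-SVP the barrier, counted from the reactant at its lowest located minimum, rises by 1.7 kcal/mol; both barriers are in electronic energy in the gas phase.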